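`CC[C:2]#[N+:6][O-:8].CS[C:4](C)=[CH2:5]`

We have two bonds to make, C2-C5 and O8-C4, and here is where they go: `CC[C:2]#[N+:6][O-:8].CS[C:4](C)=[CH2:5]>>CC[C:2]1=[N:6][O:8][C@@:4](C)(SC)[CH2:5]1`. The drawing marks no bond as broken. C5-C4 drops to a single bond, and the triple bond C2-N6 becomes a double bond. Let us read the partners from left to right. C2 carries the ethyl group, N6 holds the formal positive charge and O8 the formal negative one. On the other molecule, C4 carries a methyl group and a methylthio group, and C5 is a methylene end. So C2 meets the methylene end, and O8 meets the carbon with the sulfur on it.

As drawn, from left to right, this step is a 1,3-dipolar cycloaddition of a nitrile oxide to an alkene.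

At the saddle point the reacting atoms form a ring of five atoms. We take that saddle point and the minima on both sides as optimised at B3LYP-D3(BJ)/def2-SVP in the gas phase, and every other level is a single point on those geometries. How high is the barrier, and how far does that number differ from one level to another? And what does each level give for the reaction energy?

Energies are given in electronic energy at B3LYP-D3(BJ)/def2-SVP in the gas phase and a barrier is counted from the separated molecules, unless something else is named.

We begin with the two levels whose functional names share a stem with the reference, and here is the opening one: with B3LYP-D3(BJ)/def2-SVP as the reference, B3LYP/6-31G(d)//B3LYP-D3(BJ)/def2-SVP gives a barrier, counted from the separated molecules, that is 6.0 kcal/mol higher, in electronic energy in the gas phase. The second of these keeps the reference's functional and changes the basis set: with B3LYP-D3(BJ)/def2-SVP as the reference, B3LYP-D3(BJ)/def2-TZVP//B3LYP-D3(BJ)/def2-SVP gives a barrier, counted from the separated molecules, that is 3.1 kcal/mol higher, in electronic energy in the gas phase. Then we write up two other functionals, which share one basis set. With B3LYP-D3(BJ)/def2-SVP as the reference, M06-2X/6-311+G(d,p)//B3LYP-D3(BJ)/def2-SVP gives a barrier, counted from the separated molecules, that is 5.5 kcal/mol higher, in electronic energy in the gas phase. Last in the row, with B3LYP-D3(BJ)/def2-SVP as the reference, ωB97X-D/6-311+G(d,p)//B3LYP-D3(BJ)/def2-SVP gives a barrier, counted from the separated molecules, that is 5.7 kcal/mol higher, in electronic energy in the gas phase.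

Now for the barriers themselves: on the geometries optimised at B3LYP-D3(BJ)/def2-SVP, the saddle point's and those of the minima on both sides, the barrier in electronic energy above the separated molecules in the gas phase comes to 6.0 kcal/mol at B3LYP-D3(BJ)/def2-SVP, 12.0 kcal/mol at B3LYP/6-31G(d), 9.1 kcal/mol at B3LYP-D3(BJ)/def2-TZVP, 11.5 kcal/mol at M06-2X/6-311+G(d,p) and 11.7 kcal/mol at ωB97X-D/6-311+G(d,p).

That leaves the other end of the path, the product against the two reactants. At the level of the geometries, the calculation has a reaction energy of -45.9 kcal/mol at B3LYP-D3(BJ)/def2-SVP in the gas phase, in electronic energy, between the separate, relaxed molecules of the two sides. We write beside it a reaction energy of -42.2 kcal/mol at B3LYP/6-31G(d)//B3LYP-D3(BJ)/def2-SVP in the gas phase, in electronic energy, between the separate, relaxed molecules of the two sides. The next line on the board holds a reaction energy of -40.4 kcal/mol at B3LYP-D3(BJ)/def2-TZVP//B3LYP-D3(BJ)/def2-SVP in the gas phase, in electronic energy, between the separate, relaxed molecules of the two sides. Under that we put a reaction energy of -50.7 kcal/mol at M06-2X/6-311+G(d,p)//B3LYP-D3(BJ)/def2-SVP in the gas phase, in electronic energy, between the separate, relaxed molecules of the two sides. The row closes with a reaction energy of -48.7 kcal/mol at ωB97X-D/6-311+G(d,p)//B3LYP-D3(BJ)/def2-SVP in the gas phase, in electronic energy, between the separate, relaxed molecules of the two sides.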